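On seeing `C=[C:1]=[N:9]C(=C)[N:2](C)C` and `C=C1[N:9]=[C:1]([CH2-])[N+:2]1(C)C`, the forecaster thought of an attack inside one molecule. It reasoned that the lone pair of the dimethylamino nitrogen would reach for the middle carbon of the cumulated unit. The drawn structures show what has to happen: N2-C1 forms, and with it a ring of four atoms closes, in which N2 carries four substituents and a formal positive charge while the exocyclic methylene end carries the negative one.

How high would the climb be? The forecaster argued that a small ring with separated charges should lie well above the neutral starting molecule when no surroundings soften those charges. It reasoned that the barrier would have to reach at least that height and would take some cost of distortion on top. Where on the path would the top lie? The forecaster inferred that the transition state should be late and should look like the ring. How long would the new bond be there? The forecaster expected a partial bond already short at that point.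

What has to be known before any of this can be judged? The geometry at the saddle point comes before the energies. The calculation gives N2-C1 measuring 1.90 Å at the transition state, and the closed ring shows N2-C1 measuring 1.54 Å at the product end of the path. A length alone says nothing on how much bond is there, and for that a definition is needed: the bond orders are of Wiberg's kind, in the IAO basis and the charges are IAO charges, at B3LYP-D3(BJ)/def2-SVP. By that count the calculation finds N2-C1 with a bond order of 0.46 at the transition state and C1-N9 with a bond order of 1.54. Expressed as progress, N2-C1 has made 55% of its change in bond order. Does charge move as the two atoms meet? At the outset the calculation puts -0.20 e on N2 at the reactant end of the path and 0.21 e on C1. At the saddle point it puts -0.11 e on N2 at the transition state and 0.27 e on C1. As for intermediate stops along the way, the path runs in one stage.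

Now the energies, and a convention has to be fixed for them: the level is M06-2X/def2-TZVP//B3LYP-D3(BJ)/def2-SVP in the gas phase and the energies are given in electronic energy, unless something else is named; a barrier is counted from the minimum at the reactant end of the path. For the closure the calculation gives a barrier of 32.0 kcal/mol in electronic energy above the minimum at the reactant end of the path at M06-2X/def2-TZVP//B3LYP-D3(BJ)/def2-SVP in the gas phase. For the ring against the open molecule it gives a reaction energy of 19.7 kcal/mol in electronic energy between the minima at the two ends of the path at M06-2X/def2-TZVP//B3LYP-D3(BJ)/def2-SVP in the gas phase.

That leaves the guesses, taken one at a time. On the height of the climb, the blind forecast of 30.0 kcal/mol for the barrier in electronic energy above the minimum at the reactant end of the path at M06-2X/def2-TZVP//B3LYP-D3(BJ)/def2-SVP in the gas phase came out 2.0 kcal/mol too low, which counts as a hit. On the length of the new bond, the blind forecast of 1.82 Å for N2-C1 at the transition state came out 0.08 Å too short, which counts as a hit. On the place of the top along the path, the blind forecast that the transition state would be late does not hold: the transition state is central.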